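`COc1cccc([C:7]2=[CH:3][C:8](=[O:6])[C:10](=[O:5])[O:9]2)c1`

Bonds to watch in this step, O9-C10 and C10-C8: `COc1cccc([C:7]2=[CH:3][C:8](=[O:6])[C:10](=[O:5])[O:9]2)c1>>COc1cccc([C:7]([CH:3]=[C:8]=[O:6])=[O:9])c1.[C-:10]#[O+:5]`. The step drawn here, read from left to right, is a loss of carbon monoxide from a furan-2,3-dione to an alpha-oxoketene. Both of those bonds have to break, and both belong to C10. No new bond joins two atoms that were apart in the reactant; what is new on the product side is extra bond order between atoms that were already neighbours.

The reactant is a five-membered ring of four carbons and one oxygen, with two carbonyl groups side by side and one ring double bond. C7 carries the meta-methoxyphenyl group, is bonded to O9 and is double-bonded to C3. C3 carries one hydrogen and is bonded to C8. C8 bears O6 as a carbonyl oxygen and is bonded to C10, which bears O5 as a carbonyl oxygen and is bonded to O9.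

The first product is an open chain with the aryl group on C7. C7-O9 rises to a double bond, and C7 becomes a ketone carbon with O9 as its oxygen. C3-C7 drops to a single bond. C8-C3 rises to a double bond, and C8 ends up with two neighbours, C3 and O6, each joined through a double bond: that is the ketene unit. The second product is carbon monoxide, made of C10 and O5 alone. C10-O5 is drawn double in the reactant and triple in carbon monoxide, with a formal negative charge on C10 and a formal positive charge on O5.

The energies are electronic, in the gas phase; each reaction energy is taken between the separate, relaxed molecules of the two sides; the geometries come from B3LYP-D3(BJ)/def2-SVP and stay the same at both levels. At B3LYP/def2-SVP this step's reaction energy is 19.4 kcal/mol; at B3LYP-D3(BJ)/def2-SVP it is 22.4 kcal/mol, a shift of +3.0 kcal/mol. Within the class, over 350 counted steps, the shift has its median at +3.0 kcal/mol; +2.6 kcal/mol to +3.2 kcal/mol holds eight of ten; this step, one of those counted, lies inside that span. For a further step in this class, the estimate of the reaction energy at B3LYP-D3(BJ)/def2-SVP is the value at B3LYP/def2-SVP plus 3.0 kcal/mol, give or take 0.4 kcal/mol (how far the span above reaches from its median); the margin is on the shift between the two levels alone, not on how accurate either level is. On this step 19.4 kcal/mol plus 3.0 kcal/mol gives 22.4 kcal/mol, which is the value computed at B3LYP-D3(BJ)/def2-SVP to the tenth. This step's reaction energy is better taken from ωB97M-V/def2-TZVP, which on the same geometries gives +14.2 kcal/mol.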